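What do people mean by "the barrier" of this step, when several numbers get quoted for one saddle point?

Let us start with the structures, because a number means little until we know what it belongs to: `C1COC([C:7]#[CH:6])O1.C1CO[BH:1]O1>>C1COC([C:7](=[CH2:6])[B:1]2OCCO2)O1`. On the alkyne side, C7 is the inner carbon of the triple bond and carries a ring carbon that stands between two oxygen atoms. C6 is the outer carbon and carries one hydrogen. On the other partner, B1 carries H1 and two ring oxygen atoms. Each partner holds a five-membered ring with two oxygen atoms. Now compare the two sides of the arrow. Two bonds form, C7-B1 and C6-H1, and B1-H1 breaks. Boron ends up on the carbon that bears the ring, and H1 ends up on the outer carbon. The two rings are drawn the same on both sides. The step drawn here, read from left to right, is a hydroboration of an alkyne by a free monomeric borane, boron and hydrogen adding to one side over four centres.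

That leaves some open questions. How high is the saddle point above the starting complex? How does that height read when another method supplies the energy? What becomes of it once a solvent is brought in? And where does the path end?

Your question needs a convention before it can have a number. Unless the sentence names something else, read every energy as electronic energy at ωB97M-V/def2-TZVP on geometries from B3LYP-D3(BJ)/def2-SVP in the gas phase and every barrier as measured from the complex of the two partners.

On that footing, the partners face a 39.1 kcal/mol barrier in electronic energy above the complex of the two partners at ωB97M-V/def2-TZVP//B3LYP-D3(BJ)/def2-SVP in the gas phase.

Now let us leave the structures alone and change the method that supplies the energy. Keeping the structures of the saddle point and of the minima on both sides as B3LYP-D3(BJ)/def2-SVP gave them, the barrier in electronic energy above the complex of the two partners in the gas phase is 37.8 kcal/mol at B3LYP-D3(BJ)/def2-SVP, 41.5 kcal/mol at B3LYP/6-31G(d), 39.8 kcal/mol at M06-2X/def2-TZVP, 39.4 kcal/mol at ωB97X-D/def2-TZVP and 39.1 kcal/mol at ωB97M-V/def2-TZVP.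

How far does each of these stand from the level that produced the geometries? Here is the smallest basis set of the group: with B3LYP-D3(BJ)/def2-SVP as the reference, B3LYP/6-31G(d)//B3LYP-D3(BJ)/def2-SVP gives a barrier, counted from the complex of the two partners, that is 3.7 kcal/mol higher, in electronic energy in the gas phase (this shift includes the effect of dropping the dispersion correction). Taking the next method, with B3LYP-D3(BJ)/def2-SVP as the reference, M06-2X/def2-TZVP//B3LYP-D3(BJ)/def2-SVP gives a barrier, counted from the complex of the two partners, that is 2.0 kcal/mol higher, in electronic energy in the gas phase. For the third, with B3LYP-D3(BJ)/def2-SVP as the reference, ωB97X-D/def2-TZVP//B3LYP-D3(BJ)/def2-SVP gives a barrier, counted from the complex of the two partners, that is 1.6 kcal/mol higher, in electronic energy in the gas phase.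

What happens to the number once a continuum surrounds the species? The calculation covers two solvents, each with two continuum models. The barrier, counted from the complex of the two partners, falls by 2.3 kcal/mol on the way from the gas phase into a conductor-like polarizable continuum model of acetonitrile, at B3LYP-D3(BJ)/def2-SVP, in electronic energy, and the barrier, counted from the complex of the two partners, falls by 2.1 kcal/mol on the way from the gas phase into the SMD (solvation model based on density) continuum model of acetonitrile, at B3LYP-D3(BJ)/def2-SVP, in electronic energy. With the other solvent, the barrier, counted from the complex of the two partners, falls by 1.3 kcal/mol on the way from the gas phase into a conductor-like polarizable continuum model of toluene, at B3LYP-D3(BJ)/def2-SVP, in electronic energy, and the barrier, counted from the complex of the two partners, falls by 1.3 kcal/mol on the way from the gas phase into the SMD (solvation model based on density) continuum model of toluene, at B3LYP-D3(BJ)/def2-SVP, in electronic energy.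

That covers the climb, so let us finish with where the path leads. It ends at `[CH2:6]=[C:7]([B:1]1OCCO1)C1OCCO1`, where C7 carries boron and C6 is a methylene end holding the former H1.

The step has a -46.8 kcal/mol reaction energy in electronic energy between the minima at the two ends of the path at B3LYP-D3(BJ)/def2-SVP in the gas phase.

It also has a -45.7 kcal/mol reaction energy in electronic energy between the minima at the two ends of the path at ωB97M-V/def2-TZVP//B3LYP-D3(BJ)/def2-SVP in the gas phase.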